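`FC(F)(F)[C:4]1=[N:9][C@@H:5](c2ccncc2)[CH2:3]1`

Let us start with the ring on the board. C4 carries the trifluoromethyl group and is doubly bonded to N9, C5 carries a hydrogen and the pyridine ring, and C3 is a methylene joined to both C4 and C5. The step as drawn is `FC(F)(F)[C:4]1=[N:9][C@@H:5](c2ccncc2)[CH2:3]1>>FC(F)(F)[C:4](/[N:9]=[CH:5]/c1ccncc1)=[CH2:3]`.

As drawn, from left to right, this step is a four-electron ring opening of a 1-azetine.

Reading across the arrow, C3-C5 breaks. C3-C4 rises to a double bond, N9-C5 rises to a double bond, and C4-N9 drops to a single bond. Between these two structures lies one saddle point. How high is it? Does its height stay put when we change the kind of energy? And from where do we count it?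

Before we write a number, we fix our terms: unless something else is named, an energy here is an electronic energy at ωB97M-V/def2-TZVP on geometries from B3LYP-D3(BJ)/def2-SVP in the gas phase, and a barrier is counted from the reactant at its lowest located minimum. For this ring opening we start with a barrier in electronic energy above the reactant at its lowest located minimum at ωB97M-V/def2-TZVP//B3LYP-D3(BJ)/def2-SVP in the gas phase that comes to 31.4 kcal/mol.

Now we go through the kinds of energy, one at a time. Zero-point energy is the vibrational energy that a molecule keeps even at absolute zero. With that term included, we write down a barrier in electronic energy with zero-point energy above the reactant at its lowest located minimum at ωB97M-V/def2-TZVP//B3LYP-D3(BJ)/def2-SVP in the gas phase that comes to 29.8 kcal/mol. Next on the board goes a barrier in enthalpy above the reactant at its lowest located minimum at ωB97M-V/def2-TZVP//B3LYP-D3(BJ)/def2-SVP in the gas phase that comes to 29.7 kcal/mol. Passing to free energy, we have a barrier in free energy (harmonic, 1 atm) above the reactant at its lowest located minimum at ωB97M-V/def2-TZVP//B3LYP-D3(BJ)/def2-SVP in the gas phase that comes to 29.9 kcal/mol. Turning to the low modes, we note a barrier in free energy (low modes after Grimme, 1 atm) above the reactant at its lowest located minimum at ωB97M-V/def2-TZVP//B3LYP-D3(BJ)/def2-SVP in the gas phase that comes to 29.8 kcal/mol. Changing the standard state, we read a barrier in free energy (harmonic, 1 M) above the reactant at its lowest located minimum at ωB97M-V/def2-TZVP//B3LYP-D3(BJ)/def2-SVP in the gas phase that comes to 29.9 kcal/mol. With both changes made, we arrive at a barrier in free energy (low modes after Grimme, 1 M) above the reactant at its lowest located minimum at ωB97M-V/def2-TZVP//B3LYP-D3(BJ)/def2-SVP in the gas phase that comes to 29.8 kcal/mol.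

What about the starting point? Here a single molecule reacts, and the minimum at the reactant end of the path is a starting point of its own. Counting from there, we have a barrier in electronic energy above the minimum at the reactant end of the path at ωB97M-V/def2-TZVP//B3LYP-D3(BJ)/def2-SVP in the gas phase that comes to 31.4 kcal/mol.

Where does the step lead? We finish at the open chain, `C=C(/N=C/c1ccncc1)C(F)(F)F`. The step has a -7.4 kcal/mol reaction energy in electronic energy between the minima at the two ends of the path at ωB97M-V/def2-TZVP//B3LYP-D3(BJ)/def2-SVP in the gas phase. The calculation also finds a -13.0 kcal/mol reaction energy in electronic energy between the minima at the two ends of the path at B3LYP-D3(BJ)/def2-SVP in the gas phase.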